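Look at the reactant `C[C:9](=O)[N:8](O)[CH2:1][NH2:3]` and ask what comes to mind first. The forecaster pictured an acyl transfer inside one molecule, joined to a fragmentation. In the forecaster's view the amino nitrogen N3 should attack the carbonyl carbon C9 while the rest of the skeleton gives way.

Before we go on with that reasoning, read the drawn structures yourself. The whole step is `C[C:9](=O)[N:8](O)[CH2:1][NH2:3]>>O[N:8]=[CH2:1].C[C:9](=O)[NH2:3]`. C9-N3 forms. N8-C9 breaks, and C1-N3 breaks too. C1-N8 rises to a double bond. The products are the oxime `[CH2:1]=[N:8]O` and the amide `C[C:9]([NH2:3])=O`. How many atoms take part? Four: N3, C1, N8 and C9, and at the transition state they form a ring of four atoms.

Now back to the forecaster. It reasoned that a ring this small would force poor angles on the attacking nitrogen and on the carbonyl carbon. It reasoned also that three bonds would have to change at once, and that the amide bond at N8-C9 should be costly to give up. Against this the forecaster held that the hydroxyl group on N8 would help the nitrogen to leave. From these points it expected a barrier that would be high yet still within reach.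

What of the geometry? The forecaster thought that the new bond C9-N3 would be clearly forming but incomplete at the saddle point. It expected C1-N3 to be stretched beyond a normal single bond but not severed. The forecaster judged that the forming and breaking bonds would be about equally advanced, and it concluded that the transition state should be central.

Now the calculation, geometry first. The saddle point shows 1.59 Å for C9-N3 and 1.97 Å for N8-C9 and 1.81 Å for C1-N3 at the transition state. To say how much bonding stands behind these lengths you need a convention: charges are IAO charges and bond orders are Wiberg bond orders in the IAO basis, at B3LYP-D3(BJ)/def2-SVP on the data set's geometries. The calculation gives a C9-N3 bond order of 0.78 at the transition state, beside an N8-C9 bond order of 0.39 and a C1-N3 bond order of 0.56. The fourth side of the ring has a C1-N8 bond order of 1.32. How far has each bond come? On the two bonds at C9: C9-N3 has made 64% of its change in bond order, and N8-C9 has made 68% of its change in bond order. For the third bond, C1-N3 has made 46% of its change in bond order. Over the ring, on average the three forming and breaking bonds stand at 59% of their change in bond order, and the calculation gives a synchronicity of 0.88 at the transition state.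

Next you want energies, and they need their convention as well: the level is B3LYP-D3/TZVP in the gas phase and the energies are given in electronic energy, unless something else is named; a barrier is counted from the reactant as the data set optimised it on its own. The energies are the RGD1 data set's own, at B3LYP-D3/TZVP; the set assigned the saddle point to this reaction with a trained classifier and reports no path followed from it at a DFT level; bond orders and charges are ours, at B3LYP-D3(BJ)/def2-SVP on the data set's geometries. How high is the climb? The calculation gives a barrier of 55.3 kcal/mol in electronic energy at B3LYP-D3/TZVP in the gas phase (above the reactant as the data set optimised it on its own). Between the two sides it gives a reaction energy of 5.9 kcal/mol in electronic energy at B3LYP-D3/TZVP in the gas phase (between the molecules of the two sides, each as the data set optimised it on its own). For the way back it gives a reverse barrier of 49.3 kcal/mol in electronic energy at B3LYP-D3/TZVP in the gas phase (above the separate products, each as the data set optimised it on its own).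

Now take the guesses one at a time. On the height of the climb: the blind forecast of 35.0 kcal/mol for the barrier in electronic energy at B3LYP-D3/TZVP in the gas phase (above the reactant as the data set optimised it on its own) came out 20.3 kcal/mol too low. On the new bond: the blind forecast of 1.85 Å for C9-N3 at the transition state came out 0.26 Å too long. On the bond between the methylene carbon and the amino nitrogen: the forecast of 1.95 Å for C1-N3 came out 0.14 Å too long, which counts as a hit. On the look of the saddle point: the blind forecast that the transition state would be central holds: this is a central transition state.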